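`O=c1o[cH:8][c:3](C(F)(F)F)[cH:9][cH:4]1.CC(=O)[C:1]#[CH:6]`

Two bonds have to be made, C4-C6 and C8-C1, and I read them off the drawn reaction, `O=c1o[cH:8][c:3](C(F)(F)F)[cH:9][cH:4]1.CC(=O)[C:1]#[CH:6]>>CC(=O)[C:1]1=[CH:6][C@H:4]2C(=O)O[C@@H:8]1[C:3](C(F)(F)F)=[CH:9]2`. No bond breaks outright. As drawn, from left to right, this step is a Diels-Alder reaction of a 2-pyrone with an alkyne. I look at the partners one at a time. In `O=c1[cH:4][cH:9][c:3](C(F)(F)F)[cH:8]o1` the ring has six atoms. C8 is bonded to the ring oxygen, C4 to the carbon of the carbonyl group, and the trifluoromethyl group stands on C3. In `[CH:6]#[C:1]C(C)=O` the acetyl group stands on C1, and C6 carries the hydrogen. In the drawn product C4-C9 and C3-C8 are single bonds, C9-C3 is a double bond, and C1-C6 has gone from a triple to a double bond. The carbonyl group and the ring oxygen now form a bridge. That settles what changes. Now the open questions. How high is the saddle point between these two ends? What happens to that height when I change the kind of energy? What happens when I change the method and keep the geometries? I need a reference before I quote anything. Unless something else is named, an energy here is an electronic energy at ωB97M-V/def2-TZVP on geometries from B3LYP-D3(BJ)/def2-SVP in the gas phase, and a barrier is counted from the separated molecules. My starting value for this saddle point is a barrier in electronic energy above the separated molecules at ωB97M-V/def2-TZVP//B3LYP-D3(BJ)/def2-SVP in the gas phase that comes to 20.0 kcal/mol.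

I go through the kinds of energy in turn. Next I write down a barrier in electronic energy with zero-point energy above the separated molecules at ωB97M-V/def2-TZVP//B3LYP-D3(BJ)/def2-SVP in the gas phase that comes to 20.8 kcal/mol. Then I note a barrier in enthalpy above the separated molecules at ωB97M-V/def2-TZVP//B3LYP-D3(BJ)/def2-SVP in the gas phase that comes to 20.4 kcal/mol. After that I write down a barrier in free energy (harmonic, 1 atm) above the separated molecules at ωB97M-V/def2-TZVP//B3LYP-D3(BJ)/def2-SVP in the gas phase that comes to 33.4 kcal/mol. The same move can be made on the geometry's own level. Going from electronic energy to free energy (harmonic, 1 atm) at B3LYP-D3(BJ)/def2-SVP in the gas phase raises the barrier, counted from the separated molecules, by 13.4 kcal/mol. Next I treat the soft vibrations differently. The treatment of low modes after Grimme gives each vibration an entropy between that of a harmonic oscillator and that of a free rotor, nearer the rotor the softer the vibration, while zero-point energy and enthalpy stay harmonic. This treatment brings me to a barrier in free energy (low modes after Grimme, 1 atm) above the separated molecules at ωB97M-V/def2-TZVP//B3LYP-D3(BJ)/def2-SVP in the gas phase that comes to 34.5 kcal/mol. The standard state is the last thing to vary. For the harmonic treatment I now have a barrier in free energy (harmonic, 1 M) above the separated molecules at ωB97M-V/def2-TZVP//B3LYP-D3(BJ)/def2-SVP in the gas phase that comes to 31.5 kcal/mol. For the Grimme treatment I have a barrier in free energy (low modes after Grimme, 1 M) above the separated molecules at ωB97M-V/def2-TZVP//B3LYP-D3(BJ)/def2-SVP in the gas phase that comes to 32.6 kcal/mol.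

Now I keep the structures and swap the method. On the geometries optimised at B3LYP-D3(BJ)/def2-SVP, the saddle point's and those of the minima on both sides, the barrier in electronic energy above the separated molecules in the gas phase comes to 15.4 kcal/mol at B3LYP-D3(BJ)/def2-SVP, 14.7 kcal/mol at B3LYP-D3(BJ)/6-31G(d), 20.5 kcal/mol at M06-2X/def2-TZVP, 12.6 kcal/mol at PBE0-D3(BJ)/def2-SVP and 20.0 kcal/mol at ωB97M-V/def2-TZVP. I compare each method with the one that made the geometries. I begin with the pair that shares a functional. Going from B3LYP-D3(BJ)/def2-SVP to B3LYP-D3(BJ)/6-31G(d)//B3LYP-D3(BJ)/def2-SVP, in electronic energy in the gas phase, moves the barrier, counted from the separated molecules, by 0.7 kcal/mol, which counts as about the same. Then functional and basis both change. Going from B3LYP-D3(BJ)/def2-SVP to M06-2X/def2-TZVP//B3LYP-D3(BJ)/def2-SVP, in electronic energy in the gas phase, raises the barrier, counted from the separated molecules, by 5.1 kcal/mol. Then the functional changes and the basis stays. Going from B3LYP-D3(BJ)/def2-SVP to PBE0-D3(BJ)/def2-SVP//B3LYP-D3(BJ)/def2-SVP, in electronic energy in the gas phase, lowers the barrier, counted from the separated molecules, by 2.8 kcal/mol.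

That leaves the far end of the path, the bridged product. I note a -35.2 kcal/mol reaction energy in electronic energy between the minima at the two ends of the path at B3LYP-D3(BJ)/def2-SVP in the gas phase. I close on a -38.3 kcal/mol reaction energy in electronic energy between the minima at the two ends of the path at ωB97M-V/def2-TZVP//B3LYP-D3(BJ)/def2-SVP in the gas phase.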